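`C=CC[N+:6](=[CH2:8])[O-:5].CN(C)[CH:9]=[CH2:3]`

First, what sits on the reacting atoms. C8 is a bare methylene end, bonded to N6. N6 also carries O5 and an allyl chain. C9 bears the dimethylamino group. C3 is another bare methylene end. Here is the reaction as drawn: `C=CC[N+:6](=[CH2:8])[O-:5].CN(C)[CH:9]=[CH2:3]>>C=CC[N:6]1[CH2:8][C@@H:9](N(C)C)[CH2:3][O:5]1`. As drawn, from left to right, this step is a 1,3-dipolar cycloaddition of a nitrone to an alkene.

I commit to the bookkeeping. C8-C9 forms. O5-C3 forms. C8-N6 drops to a single bond. C9-C3 drops to a single bond. The product ring has five atoms: N6, C8, C9, C3 and O5.

Now the height of the climb. The forecaster reasoned that C8 lay open, with no substituent on it. The forecaster reasoned that the dimethylamino group pushed electron density onto C3. The forecaster judged the alkene rich in electrons and the dipole only mildly poor in them. The forecaster expected a barrier beneath that of an unactivated alkene.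

Then the overall energy. The forecaster argued that two pi bonds were traded for two sigma bonds. That trade should be strongly downhill. The nitrogen on the alkene should give up some of its lone-pair conjugation.

I turn to the calculation. What follows is electronic energy at ωB97M-V/def2-TZVP on geometries from B3LYP-D3(BJ)/def2-SVP in the gas phase, with each barrier counted from the separated molecules, wherever nothing else is named. The saddle point stands at a barrier that comes to 18.9 kcal/mol in electronic energy above the separated molecules at ωB97M-V/def2-TZVP//B3LYP-D3(BJ)/def2-SVP in the gas phase. The blind forecast of 9.0 kcal/mol for the barrier in electronic energy above the separated molecules at ωB97M-V/def2-TZVP//B3LYP-D3(BJ)/def2-SVP in the gas phase proved 9.9 kcal/mol too low.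

Now I change the kind of energy. Zero-point energy comes next, and I write down a barrier that comes to 20.4 kcal/mol in electronic energy with zero-point energy above the separated molecules at ωB97M-V/def2-TZVP//B3LYP-D3(BJ)/def2-SVP in the gas phase. The enthalpy of activation is the enthalpy of the saddle point minus that of the separated molecules, which brings in thermal motion and the pressure-volume term on top of the zero-point energy. For enthalpy I note a barrier that comes to 19.6 kcal/mol in enthalpy above the separated molecules at ωB97M-V/def2-TZVP//B3LYP-D3(BJ)/def2-SVP in the gas phase. I take free energy in its harmonic form, which gives a barrier that comes to 33.4 kcal/mol in free energy (harmonic, 1 atm) above the separated molecules at ωB97M-V/def2-TZVP//B3LYP-D3(BJ)/def2-SVP in the gas phase. Changing the standard state gives a barrier that comes to 31.5 kcal/mol in free energy (harmonic, 1 M) above the separated molecules at ωB97M-V/def2-TZVP//B3LYP-D3(BJ)/def2-SVP in the gas phase. The Grimme treatment of low modes brings a barrier that comes to 34.1 kcal/mol in free energy (low modes after Grimme, 1 atm) above the separated molecules at ωB97M-V/def2-TZVP//B3LYP-D3(BJ)/def2-SVP in the gas phase. With the other standard state it stands at a barrier that comes to 32.2 kcal/mol in free energy (low modes after Grimme, 1 M) above the separated molecules at ωB97M-V/def2-TZVP//B3LYP-D3(BJ)/def2-SVP in the gas phase.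

I hold the structures fixed and swap the method. One set of structures, the saddle point and the minima on both sides as optimised at B3LYP-D3(BJ)/def2-SVP, gives a barrier in electronic energy above the separated molecules in the gas phase of 14.7 kcal/mol at B3LYP-D3(BJ)/def2-SVP, 22.2 kcal/mol at B3LYP/6-31G(d), 16.6 kcal/mol at ωB97X-D/def2-SVP, 21.0 kcal/mol at ωB97X-D/def2-TZVP and 18.9 kcal/mol at ωB97M-V/def2-TZVP. I take each shift on its own. With B3LYP-D3(BJ)/def2-SVP as the reference, B3LYP/6-31G(d)//B3LYP-D3(BJ)/def2-SVP gives a barrier, counted from the separated molecules, that is 7.5 kcal/mol higher, in electronic energy in the gas phase. Next, with B3LYP-D3(BJ)/def2-SVP as the reference, ωB97X-D/def2-SVP//B3LYP-D3(BJ)/def2-SVP gives a barrier, counted from the separated molecules, that is 1.9 kcal/mol higher, in electronic energy in the gas phase. Then with B3LYP-D3(BJ)/def2-SVP as the reference, ωB97X-D/def2-TZVP//B3LYP-D3(BJ)/def2-SVP gives a barrier, counted from the separated molecules, that is 6.3 kcal/mol higher, in electronic energy in the gas phase.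

Solvent comes last. At B3LYP-D3(BJ)/def2-SVP, in electronic energy, a conductor-like polarizable continuum model of acetonitrile in place of the gas phase raises the barrier, counted from the separated molecules, by 4.1 kcal/mol. Alongside it, at B3LYP-D3(BJ)/def2-SVP, in electronic energy, the SMD (solvation model based on density) continuum model of acetonitrile in place of the gas phase raises the barrier, counted from the separated molecules, by 3.8 kcal/mol. I move to the other medium. At B3LYP-D3(BJ)/def2-SVP, in electronic energy, a conductor-like polarizable continuum model of toluene in place of the gas phase raises the barrier, counted from the separated molecules, by 2.2 kcal/mol. Alongside that, at B3LYP-D3(BJ)/def2-SVP, in electronic energy, the SMD (solvation model based on density) continuum model of toluene in place of the gas phase raises the barrier, counted from the separated molecules, by 2.0 kcal/mol.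

Where does the step lead? The step delivers a -28.9 kcal/mol reaction energy in electronic energy between the separate, relaxed molecules of the two sides at ωB97M-V/def2-TZVP//B3LYP-D3(BJ)/def2-SVP in the gas phase. As for the overall energy, the blind forecast of -34.0 kcal/mol for the reaction energy in electronic energy between the separate, relaxed molecules of the two sides at ωB97M-V/def2-TZVP//B3LYP-D3(BJ)/def2-SVP in the gas phase proved 5.1 kcal/mol too low. The path carries a -24.3 kcal/mol reaction energy in electronic energy between the minima at the two ends of the path at ωB97M-V/def2-TZVP//B3LYP-D3(BJ)/def2-SVP in the gas phase. The same path also shows a -16.7 kcal/mol reaction energy in electronic energy between the minima at the two ends of the path at B3LYP-D3(BJ)/def2-SVP in the gas phase.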